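How high is the barrier for this step, and what must move to reach it? The step is drawn here: `[Cu:4]<-1([B:1]2OC(C)(C(C)(C)O2)C)(<-[CH:2]([C@]2([C@H](C(=C)C)C[C@H](C(=C)COC(c3ccccc3Cl)=O)CC2)C)=[CH2:5]1)<-[C:3]1N(C)C(=C(N1C)C)C>>[Cu:4](<-[C:3]1N(C(C)=C(N1C)C)C)[C@H:2]([CH2:5][B:1]1OC(C)(C)C(C)(O1)C)[C@]1(C)CC[C@H](C[C@H]1C(C)=C)C(=C)COC(c1ccccc1Cl)=O`. Start at the metal. Cu4 is bonded to B1, which sits in a five-membered pinacol ester ring with two oxygen atoms, and it holds the terminal alkene C2-C5 side-on. In the starting complex Cu4 bears a tetramethyl imidazolylidene carbene. As drawn, the step is an insertion of an alkene into a copper-boron bond that leaves copper on the inner carbon. C2 bears a cyclohexane ring through a quaternary carbon that also carries a methyl group. The neighbouring ring carbon holds an isopropenyl group, and a ring carbon further around holds a side chain ending in an ortho-chlorobenzoate ester. By the drawing, C5-B1 forms, and Cu4-B1 and Cu4-C5 break. A neural network potential named OrbMol v2 yielded both energies and geometries; OrbMol v2 was fitted to ωB97M-V/def2-TZVPD, and a small network taught at that level on similar steps corrected energies and geometries alike. The drawing still leaves some questions open. Which way round does the alkene add? The drawing set the direction of addition, the calculation did not find it, and the direction with Cu4 on C5 is not told here. Could the isopropenyl group or the ester react instead? No other reactive group of the molecule was tried. Which spin state applies? All three points were computed as singlets. Now take the shape at the three points, beginning with the bonds at copper. Cu4-B1 is 2.04 Å in the reactant form and 2.05 Å at the transition state. Cu4-C5 stands at 1.98 Å at the transition state, against 2.04 Å in the reactant form and 2.78 Å in the product form. Cu4-C2 is 2.02 Å at the saddle point, against 2.11 Å in the reactant form and 1.97 Å in the product form. Cu4-C3 is 1.97 Å in the reactant form, 1.90 Å in the transition state and 1.93 Å in the product form. The carbon framework and the new bond come next. C2-C5 is 1.38 Å in the reactant form, 1.47 Å at the transition state and 1.56 Å in the product form. In the product form C5-B1 is 1.56 Å, and the saddle-point length of C5-B1 is left out, as the method fixes it less well. The measure is gas-phase electronic energy, from the first minimum. The answer to the opening question is an 11.0 kcal/mol barrier. A single starting conformer underlies the barrier. The same profile gives 30.1 kcal/mol for the reverse step. The second minimum sits 19.1 kcal/mol below the first. The electronic energies hold no zero-point energy.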